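Study note on this step, for later. The forecaster could see the two structures, the bonds that change, the level, the medium and what was asked, and it could see no calculated number.

The step as drawn is `N#CC[N:8]=[N+:6]=[N-:3].C[C:9](Oc1ccccc1)=[CH2:1]>>C[C@@:9]1(Oc2ccccc2)[N:3]=[N:6][N:8](CC#N)[CH2:1]1`. As drawn, from left to right, this step is a 1,3-dipolar cycloaddition of an azide to an alkene. Here partner A is `N#CC[N:8]=[N+:6]=[N-:3]`, which bears N3, N6 and N8, and partner B is `[CH2:1]=[C:9](C)Oc1ccccc1`, which bears C1 and C9. Reading the drawing: N8 carries the cyanomethyl group, C9 carries the methyl group and the phenoxy group, and C1 is the methylene end of the alkene. The new bonds are N8-C1 and N3-C9, and the product ring holds five atoms: N8, N6, N3, C9 and C1.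

Now the forecaster's line of thought. The forecaster reasoned that the phenoxy group should push electron density onto C1. It reasoned that the filled orbital of the alkene should feed the empty orbital of the azide. It thought that the electronic match would be moderate in the orientation drawn. The forecaster reasoned that the cyanomethyl group should make the azide a somewhat better acceptor. It argued that the loss of entropy on association should add to the free-energy barrier. The forecaster concluded with one figure for that barrier. It pictured C9 as a substituted and somewhat cationic carbon, and it pictured C1 as an electron-rich terminal carbon. The forecaster expected N3-C9 to lag at the transition state, and it expected N8-C1 to be the more advanced bond. It expected a central transition state, roughly midway along the path.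

Now the computed geometry. The optimised saddle point has N8-C1 at 2.13 Å at the transition state. The forecast of 2.10 Å for N8-C1 is 0.03 Å shorter than the calculated value and counts as a hit. The other new bond appears with N3-C9 at 2.16 Å. The forecast of 2.35 Å for N3-C9 is 0.19 Å longer than the calculated value. For comparison, the product end gives N8-C1 at 1.46 Å at the product end of the path and N3-C9 at 1.50 Å.

Next, the bonding. The bond orders are of Wiberg's kind, in the IAO basis and the charges are IAO charges, at B3LYP-D3(BJ)/def2-SVP. On that scale the new bonds show a bond order of 0.35 for N8-C1 at the transition state and a bond order of 0.33 for N3-C9. Among the bonds already present, the same structure has a bond order of 1.38 for N8-N6, a bond order of 1.45 for C1-C9 and a bond order of 2.07 for N6-N3. The two forming bonds have made 35% of their change in bond order on average. The blind forecast that the transition state would be central does not hold: this is an early transition state.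

On charge, partner B has given up 0.14 e of charge at the transition state, and partner A has taken up 0.14 e of charge at the transition state. For the frontier orbitals of the separate partners, the gap from the HOMO of partner A to the LUMO of partner B at B3LYP-D3(BJ)/def2-SVP, 7.5 eV, is larger than the gap from the HOMO of partner B to the LUMO of partner A at B3LYP-D3(BJ)/def2-SVP, 4.7 eV.

Last, the energies. Energies are given in free energy (harmonic, 1 M) at ωB97M-V/def2-TZVP//B3LYP-D3(BJ)/def2-SVP in the gas phase and a barrier is counted from the separated molecules, unless something else is named. For the step as a whole, the calculation arrives at a -15.9 kcal/mol reaction energy between the separate, relaxed molecules of the two sides, in free energy (harmonic, 1 M) at ωB97M-V/def2-TZVP//B3LYP-D3(BJ)/def2-SVP in the gas phase. For the climb itself, in the calculation, keeping the structures of the saddle point and of the minima on both sides as B3LYP-D3(BJ)/def2-SVP gave them, the barrier in free energy (harmonic, 1 M) above the separated molecules in the gas phase is 27.8 kcal/mol at B3LYP-D3(BJ)/def2-SVP, 35.6 kcal/mol at B3LYP/6-31G(d), 32.5 kcal/mol at PBE0-D3(BJ)/def2-TZVP, 32.9 kcal/mol at ωB97X-D/def2-SVP and 35.9 kcal/mol at ωB97M-V/def2-TZVP. The blind forecast of 27.0 kcal/mol for the barrier in free energy (harmonic, 1 M) above the separated molecules at ωB97M-V/def2-TZVP//B3LYP-D3(BJ)/def2-SVP in the gas phase lies 8.9 kcal/mol under the calculated value.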